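Exam question: follow the step `COC(=O)[C:8]#[N+:5][N-:3]C.COC[C:7]#[CH:1]>>COC[c:7]1[c:8](C(=O)OC)[n:5][n:3](C)[cH:1]1` along its path, and say where its transition state lies and how high its barrier is.

Two bonds have to be made, C8-C7 and N3-C1, and no atom leaves either partner. In `C[N-:3][N+:5]#[C:8]C(=O)OC`, C8 carries the ester group and is drawn triply bonded to N5, which bears the positive formal charge. N5 is joined to N3, which bears the negative formal charge and a methyl group. In `[CH:1]#[C:7]COC`, C7 carries the methoxymethyl group and is triply bonded to the terminal carbon C1. Each new bond links one end of the chain of C8, N5 and N3 to one end of the pair C7 and C1. The carbon with the ester group thus meets the carbon with the methoxymethyl group, and the methylated nitrogen meets the terminal carbon. The product `COC[c:7]1[cH:1][n:3](C)[n:5][c:8]1C(=O)OC` holds a ring of five atoms: C8, N5, N3, C1 and C7. C8-N5 and C7-C1 are drawn triple on the left, and both stay on as ring bonds on the right. The formal charges on N5 and N3 are gone from the drawn product.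

The step drawn here, read from left to right, is a 1,3-dipolar cycloaddition of a nitrile imine to an alkyne.

Three things are open: the place of the transition state on the path, the height of the barrier, and how early or late the transition state is. Two conventions apply from here on. Unless the sentence names something else, read every energy as electronic energy at B3LYP-D3(BJ)/def2-SVP in the gas phase and every barrier as measured from the complex of the two partners. The bond orders are of Wiberg's kind, in the IAO basis.

Where does the transition state lie? 22% of the stretch of the path in which the bonds change lies before the transition state.

What do C8-C7 and N3-C1 measure at that place on the path? 22% of the way along the stretch of the path in which the bonds change, the electronic energy at B3LYP-D3(BJ)/def2-SVP in the gas phase lies 9.2 kcal/mol above the complex of the two partners; C8-C7 measures 2.35 Å (bond order 0.21), N3-C1 measures 2.42 Å (0.18).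

How high is the barrier? The calculation gives a barrier of 9.2 kcal/mol at B3LYP-D3(BJ)/def2-SVP in the gas phase, in electronic energy, above the complex of the two partners. Beside it stands a barrier of 11.2 kcal/mol at ωB97M-V/def2-TZVP//B3LYP-D3(BJ)/def2-SVP in the gas phase, in electronic energy, above the complex of the two partners.

How early or late is the transition state? Early or late is judged here by the bond orders: on average the two forming bonds have come 15% of their way at the transition state (early under 40%, late over 60%), which makes it early; the place on the way, in per cent of the stretch, is a second measure.

Along the path the bonds change in one stage.

Then the bonds to look at are again C8-C7 and N3-C1. 75% of the way along the stretch of the path in which the bonds change, the electronic energy at B3LYP-D3(BJ)/def2-SVP in the gas phase lies 43.2 kcal/mol below the complex of the two partners; C8-C7 measures 1.64 Å (bond order 1.01), N3-C1 measures 1.80 Å (0.88).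

The path goes on beyond the point at 75% of that stretch: the energy there is still 66.3 kcal/mol above the minimum at the product end of the path. The calculation finds a reaction energy of -109.5 kcal/mol at B3LYP-D3(BJ)/def2-SVP in the gas phase, in electronic energy, between the minima at the two ends of the path.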